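Bonds to make and break in `Brc1ccc(-[c:5]2[n:1][n:7][n:4](-c3ccccc3)[n:8]2)cc1>>Brc1ccc([C:5]#[N+:8][N-:4]c2ccccc2)cc1.[N:1]#[N:7]`: C5-N1 and N4-N7 break, and the drawing has none that forms. As drawn, from left to right, this step is a loss of dinitrogen from a 2,5-disubstituted tetrazole to a nitrile imine.

The tetrazole on the left is a five-membered ring. Going round it I meet C5, N1, N7, N4 and N8. C5 carries the bromophenyl group and N4 carries the phenyl group. On the right, N1 and N7 leave as dinitrogen with a triple bond between them, and C5 and N8 are drawn with a triple bond. N8 carries a formal plus charge and N4 a formal minus charge, with the phenyl group still on N4.

Now the thing I keep mixing up: what is "the barrier" of this step? There is one saddle point and several numbers I can quote for it. How high does it stand in each kind of energy, and where does the path end?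

Convention for these notes: the level is ωB97M-V/def2-TZVP//B3LYP-D3(BJ)/def2-SVP in the gas phase and the energies are given in electronic energy, unless something else is named; a barrier is counted from the reactant at its lowest located minimum.

Start from the bare electronic energy, where the step has a barrier of 47.8 kcal/mol in electronic energy above the reactant at its lowest located minimum at ωB97M-V/def2-TZVP//B3LYP-D3(BJ)/def2-SVP in the gas phase.

Zero-point energy is the next thing to put in. With it, the step has a barrier of 44.1 kcal/mol in electronic energy with zero-point energy above the reactant at its lowest located minimum at ωB97M-V/def2-TZVP//B3LYP-D3(BJ)/def2-SVP in the gas phase. Written as a shift, going from electronic energy to electronic energy with zero-point energy at B3LYP-D3(BJ)/def2-SVP in the gas phase lowers the barrier, counted from the reactant at its lowest located minimum, by 3.7 kcal/mol.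

Next, the same saddle point stands at a barrier of 44.8 kcal/mol in enthalpy above the reactant at its lowest located minimum at ωB97M-V/def2-TZVP//B3LYP-D3(BJ)/def2-SVP in the gas phase. As a shift, going from electronic energy to enthalpy at B3LYP-D3(BJ)/def2-SVP in the gas phase lowers the barrier, counted from the reactant at its lowest located minimum, by 3.0 kcal/mol.

Then free energy, still with the harmonic treatment. Here the step has a barrier of 43.0 kcal/mol in free energy (harmonic, 1 atm) above the reactant at its lowest located minimum at ωB97M-V/def2-TZVP//B3LYP-D3(BJ)/def2-SVP in the gas phase. As a shift, going from electronic energy to free energy (harmonic, 1 atm) at B3LYP-D3(BJ)/def2-SVP in the gas phase lowers the barrier, counted from the reactant at its lowest located minimum, by 4.8 kcal/mol.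

What happens once the low modes are treated differently? The calculation puts the step at a barrier of 43.4 kcal/mol in free energy (low modes after Grimme, 1 atm) above the reactant at its lowest located minimum at ωB97M-V/def2-TZVP//B3LYP-D3(BJ)/def2-SVP in the gas phase.

The last thing to vary is the standard state. For dissolved species, the standard state of a free energy is the reference concentration at which each species is taken to be present. With the harmonic treatment, the step has a barrier of 43.0 kcal/mol in free energy (harmonic, 1 M) above the reactant at its lowest located minimum at ωB97M-V/def2-TZVP//B3LYP-D3(BJ)/def2-SVP in the gas phase. With the low-mode treatment, the number to note down is a barrier of 43.4 kcal/mol in free energy (low modes after Grimme, 1 M) above the reactant at its lowest located minimum at ωB97M-V/def2-TZVP//B3LYP-D3(BJ)/def2-SVP in the gas phase.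

Where does the step lead?

The step has a reaction energy in electronic energy between the minima at the two ends of the path at B3LYP-D3(BJ)/def2-SVP in the gas phase that comes to 18.9 kcal/mol.

It also has a reaction energy in electronic energy between the minima at the two ends of the path at ωB97M-V/def2-TZVP//B3LYP-D3(BJ)/def2-SVP in the gas phase that comes to 22.0 kcal/mol.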